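Picture what the forecaster had on the desk: the drawn structures, the bonds that change, the method and the question. It had no energy, no distance, no bond order. You can put yourself in the same seat. The reactant is `CO[C:8]([O:3][CH2:1][C:2](CC#N)=[CH2:5])=[CH2:4]` and the product is `CO[C:8](=[O:3])[CH2:4][CH2:5][C:2](CC#N)=[CH2:1]`. Follow the labels. O3 links C8 to the methylene C1. C8 carries a methoxy group and a double bond to the methylene C4. C1 is attached to C2, which bears the cyanomethyl group and a double bond to C5.

What has to happen? C4-C5 forms and O3-C1 breaks. In the drawings C8-O3 rises to a double bond, and C1-C2 rises to a double bond. C4-C8 drops to a single bond, and C2-C5 drops to a single bond. The reacting atoms C4, C8, O3, C1, C2 and C5 make a ring of six atoms at the transition state, in the chair shape.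

How did the reasoning run from there? The forecaster reasoned that the methoxy group on C8 would matter above all else. It was expected to feed electron density toward C8 and to steady positive character growing there as O3-C1 stretches. The forecaster concluded that this should bring the barrier below that of a plain allyl vinyl ether. It reasoned further that the same group would give a looser saddle point, with the cleavage of the carbon-oxygen bond expected to run ahead of the making of the carbon-carbon bond. The cyanomethyl group on C2 was expected to change little, since its pull would pass through a methylene. Finally, the forecaster argued that trading a carbon-carbon double bond for a carbonyl group should release a lot of energy, so that the saddle point should come early.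

Now to the calculation, geometry before energy. How long is the new bond at the saddle point? The optimised structure has C4-C5 measuring 2.41 Å at the transition state, against C4-C5 measuring 1.54 Å at the product end of the path. On that distance, the blind forecast of 2.35 Å for C4-C5 at the transition state is 0.06 Å shorter than the calculated value and counts as a hit. And the bond that goes? It starts as O3-C1 measuring 1.43 Å at the reactant end of the path and appears as O3-C1 measuring 1.83 Å at the transition state. The forecast of 1.95 Å for O3-C1 is 0.12 Å longer than the calculated value and counts as a hit.

How far have the bonds come, counted in bond order? A word on definitions: charges are IAO charges and bond orders are Wiberg bond orders in the IAO basis, at B3LYP-D3(BJ)/def2-SVP. You find C4-C5 with a bond order of 0.28 at the transition state and O3-C1 with a bond order of 0.50. Expressed as progress, C4-C5 has covered 28% of the way to its product bond order, while O3-C1 has covered 45% of the way to its product bond order. For the pair, the two forming and breaking bonds have made 37% of their change in bond order on average. Concerning where the saddle point sits along the way, the blind forecast that the transition state would be early holds: the transition state is early.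

What remains is the height of the climb, and you need a convention for it: barriers are counted from the reactant at its lowest located minimum; unless something else is named they are given in electronic energy, in the gas phase, at ωB97M-V/def2-TZVP//B3LYP-D3(BJ)/def2-SVP. The other end of the step is fixed by a reaction energy of -36.9 kcal/mol in electronic energy between the separate, relaxed molecules of the two sides at ωB97M-V/def2-TZVP//B3LYP-D3(BJ)/def2-SVP in the gas phase. For the climb itself the computed result is a barrier in electronic energy above the reactant at its lowest located minimum at ωB97M-V/def2-TZVP//B3LYP-D3(BJ)/def2-SVP in the gas phase that comes to 25.1 kcal/mol. Set against this number, the blind forecast of 22.0 kcal/mol for the barrier in electronic energy above the reactant at its lowest located minimum at ωB97M-V/def2-TZVP//B3LYP-D3(BJ)/def2-SVP in the gas phase lies 3.1 kcal/mol under the calculated value.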